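The hydrogen member: `O=[C:4]1[O:10][C@@H:6]2[CH:8]=[CH:1][C@@:3]1(F)[CH:7]=[CH:2]2>>O=[C:4]=[O:10].F[c:3]1[cH:1][cH:8][cH:6][cH:2][cH:7]1`. The oxazol-2-yl member: `O=[C:4]1[O:10][C@@H:6]2[CH:8]=[CH:1][C@@:3]1(F)[CH:7]=[C:2]2c1ncco1>>O=[C:4]=[O:10].F[c:3]1[cH:1][cH:8][cH:6][c:2](-c2ncco2)[cH:7]1`. Read from left to right, both reactions drawn here are of one class: each is a retro-Diels-Alder loss of carbon dioxide from the bicyclic adduct of a 2-pyrone and an alkyne.

The hydrogen member and the oxazol-2-yl member start from the same bicyclic skeleton, in which the bridgehead carbons C3 and C6 are joined by three bridges. One bridge is the lactone unit, with the carbonyl carbon C4 bonded to C3 and the ring oxygen O10 bonded to C6. The other two bridges are the alkene units C1-C8 and C7-C2, with C1 and C7 bonded to C3, and C8 and C2 bonded to C6. Fluorine sits on C3 and hydrogen on C6. Two bonds break in each reaction, C3-C4 and C6-O10, and no bond forms. C4 and O10 leave with the carbonyl oxygen as carbon dioxide, and O10-C4 rises to a double bond. The six carbons C3, C1, C8, C6, C2 and C7 already form a six-membered ring, which becomes a benzene ring. The one group that is changed sits on C2: a hydrogen atom in the hydrogen member, and in the oxazol-2-yl member an oxazole ring bonded through its carbon between nitrogen and oxygen. C2 is an alkene carbon with no breaking bond of its own. It is next to C6, whose bond to O10 breaks, and C7 separates it from C3, whose bond to C4 breaks. The hydrogen member gives fluorobenzene. The oxazol-2-yl member gives a benzene ring with fluorine on C3 and the oxazol-2-yl group on C2, with C7 between these two carbons.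

Which barrier is the lower is said only for gaps over 1.0 kcal/mol; the kind of energy and the medium stay the same throughout: electronic energy, in the gas phase; the zero of both barriers is the reactant at its lowest located minimum; each structure is the one optimised at B3LYP-D3(BJ)/def2-SVP, whatever the level of its energy. At B3LYP-D3(BJ)/def2-SVP the barrier is 13.1 kcal/mol for the hydrogen member and 14.2 kcal/mol for the oxazol-2-yl member; the hydrogen member's is the lower by 1.1 kcal/mol. At B3LYP-D3(BJ)/def2-TZVP one finds a barrier of 11.7 kcal/mol for the hydrogen member and of 12.8 kcal/mol for the oxazol-2-yl member: the hydrogen member has the lower barrier, by 1.1 kcal/mol. The barriers move by -1.4 kcal/mol for the hydrogen member and by -1.4 kcal/mol for the oxazol-2-yl member between B3LYP-D3(BJ)/def2-SVP and B3LYP-D3(BJ)/def2-TZVP: taken as the oxazol-2-yl member's barrier less the hydrogen member's, the gap is +1.1 kcal/mol before the change and after, the same to the tenth. Over 329 counted pairs, made of 247 reactions of this class, a single barrier moves by a median of 1.6 kcal/mol, the gap of a pair by a median of 0.2 kcal/mol, signs left aside; eight of ten gaps stay within 0.3 kcal/mol; of the 129 pairs with a called gap at B3LYP-D3(BJ)/def2-SVP the order is the same at B3LYP-D3(BJ)/def2-TZVP for 111, the other way round for none and too close to call for 18; the class's count takes in this pair too. For a further pair of this class, the gap at B3LYP-D3(BJ)/def2-TZVP is estimated as the gap at B3LYP-D3(BJ)/def2-SVP, plus or minus 0.3 kcal/mol in eight cases of ten; against a gap's 0.2 kcal/mol, a barrier's own median move is 1.6 kcal/mol: twice as much or more; these numbers leave aside how near either level comes to the truth. This pair's gap moves by 0.0 kcal/mol, within the allowance of 0.3 kcal/mol; the hydrogen member has the lower barrier at B3LYP-D3(BJ)/def2-SVP and at B3LYP-D3(BJ)/def2-TZVP alike: the order holds.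

How often such an estimate holds was counted on some computed cases of the class; for further cases it may hold less often.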